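`C[C:7](C)(C)[C:4](=[O:9])[C:5](=O)NN`

The bonds to be made and broken lie among the labelled atoms C4, C5 and C7 of this reaction: `C[C:7](C)(C)[C:4](=[O:9])[C:5](=O)NN>>[O+:9]#[C-:4].C[C:7](C)(C)[C:5](=O)NN`. A carbon-carbon bond forms, two carbon-carbon bonds break and a carbon-oxygen double bond becomes a triple bond: this step and the other members of its class, steps that start from one molecule, taken from two public data sets and computed anew, share this pattern of bonds. The class takes in which changing bonds share an atom and leaves out all else in a structure; in size the members go up to 10 non-hydrogen atoms. The reactant is one open-chain molecule with two carbonyl groups on neighbouring carbons. C4 is a ketone carbon: it carries O9 as its double-bonded oxygen, with C5 on one side and C7 on the other. C7 is the quaternary carbon of a tert-butyl group, bearing three methyl groups and no hydrogen. C5 is the carbonyl carbon of a hydrazide: besides C4 it holds its own oxygen and a nitrogen, and that nitrogen is joined to a further nitrogen at the end of the chain, which carries two hydrogens. C4 and C5 are joined directly in the reactant, and C7 and C5 are not; C4 stands between them. In this one step C7-C5 forms, while C7-C4 and C4-C5 break. At the saddle point three of the four labelled atoms form a ring, and the fourth lies outside it. One molecule goes in and two come out. One is carbon monoxide, in which C4 is bonded to O9 alone, by a triple bond, with a formal negative charge on C4 and a formal positive charge on O9. The other is a smaller hydrazide, in which the new bond puts the tert-butyl group straight onto the carbonyl carbon C5. On geometries from B3LYP-D3(BJ)/def2-SVP throughout: electronic energies in the gas phase, with barriers from the minimum at the reactant end of the path. Between B3LYP-D3(BJ)/def2-SVP and ωB97M-V/def2-TZVP this step's barrier moves by +3.2 kcal/mol: from 77.2 kcal/mol to 80.4 kcal/mol. In its class, 37 steps computed alike, the same change comes to +1.0 kcal/mol in the median and to between -2.5 kcal/mol and +5.0 kcal/mol in eight of ten: this step lies inside that span. Here the allowance outweighs the class's median move, +1.0 kcal/mol; for a next step of this class computed alike, add the class's median to its barrier at B3LYP-D3(BJ)/def2-SVP and allow 4.0 kcal/mol either way for the barrier at ωB97M-V/def2-TZVP: in the class itself that held for eight of ten or more of the steps. 3.2 kcal/mol is this step's miss with nothing added, 2.2 kcal/mol its miss with the median added (77.2 kcal/mol gives 78.2 kcal/mol, against 80.4 kcal/mol at ωB97M-V/def2-TZVP); the second is within the allowance. The 37 steps counted include this step.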